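The bonds to be made and broken are read from the labelled reaction `CN(C)C(=O)[C@@H:10]1[CH:5]=[CH:9][CH2:7][CH:4]=[CH:8]1>>CN(C)C(=O)[c:10]1[cH:5][cH:9][cH:7][cH:4][cH:8]1.[H][H]`. As drawn, from left to right, this step is a loss of dihydrogen from a cyclohexa-1,4-diene to an arene. One bond forms, H10-H7, and two break, H10-C10 and C7-H7. The molecule on the left is a six-membered carbon ring with two drawn double bonds, C5-C9 and C4-C8. The ring atoms C10 and C7 lie between these double bonds, and they are linked to each other through C5 and C9 on one side and through C8 and C4 on the other. C10 carries H10 and the dimethylamide group, attached through its carbonyl carbon. C7 is a methylene carbon that carries H7 and a second hydrogen. On the right, the ring is a benzene ring in which C10 bears the dimethylamide group and no hydrogen, and C7 bears one hydrogen. All six of its ring bonds are drawn alike: C10-C5, C10-C8, C9-C7 and C7-C4, single on the left, gain double-bond character, and C5-C9 and C4-C8 are no longer drawn as localised double bonds. The other product is dihydrogen, its two atoms H10 and H7 taken from C10 and C7. A reaction energy is the difference between the separate, relaxed molecules of the two sides; the geometries come from B3LYP-D3(BJ)/def2-SVP and stay the same at both levels; electronic energies in the gas phase are used throughout. The reaction energy of this step is -3.7 kcal/mol at B3LYP-D3(BJ)/def2-SVP, -5.7 kcal/mol at B3LYP-D3(BJ)/def2-TZVP, a shift of -2.0 kcal/mol. In this class, with 117 steps counted, the same change of level shifts the reaction energy by -1.9 kcal/mol in the median, by -2.1 kcal/mol to -1.6 kcal/mol in eight of ten; this step, one of those counted, lies inside that span. Given a further step of the class, the reaction energy at B3LYP-D3(BJ)/def2-TZVP is estimated as the one at B3LYP-D3(BJ)/def2-SVP less 1.9 kcal/mol, allowing 0.3 kcal/mol, as far as that span reaches from the median; what the margin covers is the shift's spread among the counted steps, not the error of either level. For this step the rule yields -3.7 kcal/mol less 1.9 kcal/mol, that is -5.6 kcal/mol; the calculation at B3LYP-D3(BJ)/def2-TZVP has -5.7 kcal/mol; 0.1 kcal/mol apart, inside the margin.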